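Start with what sits on the reacting atoms in `N=[C:5]=[CH2:2].C=C(C)[C:6](=O)[CH3:3]>>[H]/N=[C:5](/[CH2:2][C:6](=O)C(=C)C)[CH3:3]`. What is called its class here: steps of two public data sets, computed anew, whose bonds form, break and change in order between the same elements and in the same pattern as this one's. One partner, `[CH2:2]=[C:5]=N`, is the parent ketenimine. Its central carbon, C5, carries a double bond to nitrogen and a double bond to C2, and it bears no hydrogen. The nitrogen holds one hydrogen, and C2 is a methylene end with two. The other partner, `C=C(C)[C:6]([CH3:3])=O`, is a ketone with two different groups on its carbonyl carbon, C6. One is the methyl group whose carbon is C3. The other is an isopropenyl group, with a carbon-carbon double bond of its own and a methyl group on the carbon joined to C6. Neither the oxygen nor the isopropenyl group takes part in a bond change in this step, and the carbon-nitrogen double bond at C5 is drawn on both sides of the arrow. All four reacting atoms are carbons: C2 and C5 from the ketenimine, C3 and C6 from the ketone. The single bond between the methyl carbon and the carbonyl carbon of the ketone adds across the double bond between C2 and C5. C3-C6 breaks. C3-C5 forms and C2-C6 forms in the same step, while C2-C5 drops to a single bond. At the saddle point, C2, C3, C5 and C6 form a ring of four atoms. The product is an open chain. C5 is now an imine carbon that bears the methyl group C3, and C2 is a methylene link between C5 and the carbonyl carbon C6, which keeps its oxygen and its isopropenyl group. On geometries from B3LYP-D3(BJ)/def2-SVP throughout: electronic energies in the gas phase, with barriers from the separated molecules. 68.8 kcal/mol at B3LYP/def2-SVP, 62.0 kcal/mol at B3LYP-D3(BJ)/def2-SVP: this step's barrier moves by -6.8 kcal/mol between the two. In its class, 189 steps computed alike, the same change comes to -7.1 kcal/mol in the median and to between -8.6 kcal/mol and -5.6 kcal/mol in eight of ten: this step lies inside that span. What to allow for on a next step of this class computed alike: 1.5 kcal/mol around the barrier at B3LYP/def2-SVP with the class's median added, as in eight of ten or more of these steps. On this step itself 68.8 kcal/mol with the median added gives 61.7 kcal/mol, 0.3 kcal/mol from the 62.0 kcal/mol at B3LYP-D3(BJ)/def2-SVP: within that allowance; without the median added the miss is 6.8 kcal/mol; this step is one of the 189 steps counted.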